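`CO[C:5]1=[C:9](c2ccccn2)[CH2:3][S:8](=O)(=O)[CH2:1]1>>CO[C:5]([C:9](c1ccccn1)=[CH2:3])=[CH2:1].O=[S:8]=O`

`CO[C:5]1=[C:9](OC(C)C)[CH2:3][S:8](=O)(=O)[CH2:1]1>>CO[C:5]([C:9](OC(C)C)=[CH2:3])=[CH2:1].O=[S:8]=O`

The two reactions drawn here belong to one class: read from left to right, each is a cheletropic loss of sulfur dioxide from a 3-sulfolene to a diene.

In the 2-pyridyl member and the isopropoxy member alike, the reactant is a five-membered ring made of C1, S8, C3, C9 and C5. S8 is a sulfur atom that carries two doubly bonded oxygen atoms, and it stands between the methylene carbons C1 and C3. C5 and C9 are joined by the double bond of the ring, and C5 carries a methoxy group in both molecules. The reacting bonds are also the same in both members. C3-S8 and C1-S8 break, and no bond forms between atoms that were unbonded in the reactant. C3-C9 rises to a double bond, C5-C1 rises to a double bond, and C9-C5 drops to a single bond.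

The one group that is changed sits on C9. In the 2-pyridyl member it is a pyridine ring, attached through the ring carbon next to the ring nitrogen. In the isopropoxy member it is an isopropyl group, attached to C9 through an oxygen atom. C9 is thus itself one of the reacting carbons, one bond from C3 and two bonds from S8. The products are sulfur dioxide and an open-chain diene with methylene ends at C1 and C3, the methoxy group on C5 and the changed group on C9.

Both members' barriers are counted from the reactant at its lowest located minimum; each structure is the one optimised in the gas phase, with the solvent model added by a single-point calculation; the barriers are given in electronic energy, all of them at B3LYP-D3(BJ)/def2-SVP; no lower barrier is named where the two lie within 1.0 kcal/mol. The 2-pyridyl member comes to a barrier of 20.8 kcal/mol in the gas phase, the isopropoxy member to one of 18.1 kcal/mol; the gap is 2.7 kcal/mol, and the lower barrier is the isopropoxy member's. In a conductor-like polarizable continuum model of acetonitrile the calculation gives 21.6 kcal/mol for the 2-pyridyl member and 17.9 kcal/mol for the isopropoxy member; the isopropoxy member's is the lower by 3.7 kcal/mol. Set against the gas phase, the conductor-like model of acetonitrile moves the 2-pyridyl member's barrier by +0.8 kcal/mol and the isopropoxy member's by -0.2 kcal/mol; with its sign, as the isopropoxy member's barrier less the 2-pyridyl member's, the gap reads -2.7 kcal/mol and then -3.7 kcal/mol: a move of 1.0 kcal/mol. Taking the counted pairs of the class together, 397 pairs of 293 reactions, the same change of medium moves a barrier by 0.9 kcal/mol in the median and a pair's gap by 0.7 kcal/mol, sizes without sign; eight of ten gaps move by 1.5 kcal/mol or less; counted over the 225 pairs whose gap is called in the gas phase: the same order in the conductor-like model of acetonitrile in 173, the other order in 1, too close to call in 51; this pair is among those counted. As for a further pair of this class, the gap in the conductor-like model of acetonitrile is estimated as the gap in the gas phase, plus or minus 1.5 kcal/mol in eight cases of ten; against a gap's 0.7 kcal/mol, a barrier's own median move is 0.9 kcal/mol: more, but not twice as much; these numbers are on the change of medium alone, not on how true the continuum model is. Here the gap moves by 1.0 kcal/mol, which is within the allowance of 1.5 kcal/mol; the pair's order holds: the isopropoxy member has the lower barrier in the gas phase and in the conductor-like model of acetonitrile.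

How often such an estimate holds was counted on some computed cases of the class; for further cases it may hold less often.

B3LYP-D3(BJ)/def2-SVP puts the gas-phase barriers too low: on the same geometries ωB97M-V/def2-TZVP gives 34.2 kcal/mol for the 2-pyridyl member and 32.4 kcal/mol for the isopropoxy member.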